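On seeing the two structures side by side, the forecaster thought of a ring closure in which both new bonds should be made in one go. We put the drawings on the board: `C[N:9]=[C:2]=O` on the left, `[O:8]=[C:3](O)O` on the right, and the ring compound `C[N:9]1[C:2](=O)[O:8][C:3]1(O)O` underneath. As drawn, N9-C3 forms and C2-O8 forms, and the product holds a ring of four atoms, made of N9, C2, O8 and C3. C3 ends up with two hydroxyl groups, and C2 keeps its outer oxygen.

Let us retell how the forecaster went on from there. The forecaster reasoned that closing such a small ring would be costly, since the reacting orbitals would have to meet side-on. It reasoned that the product would give up a carbonyl group and a cumulated double bond for a saturated ring, so the step should cost energy. The forecaster concluded that the transition state should look like the product, and that the barrier should stand above what pericyclic reactions usually ask for. On the two new bonds, the forecaster argued that C2 should be the electrophilic site of the isocyanate. It thought that O8 would be the nucleophilic site of its molecule, since both hydroxyl groups were thought to push electron density toward it. In the forecaster's view N9 would be a weak nucleophile, and C3 would be shielded by its three oxygens. The forecaster expected a short C2-O8 contact at the saddle point, and it expected a longer N9-C3 contact.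

Now we turn to the calculation, and we need names for the two molecules: partner A is `[O:8]=[C:3](O)O`, which bears C3 and O8, and partner B is `C[N:9]=[C:2]=O`, which bears C2 and N9. We look at the geometry of the saddle point, where the reacting atoms make a ring of four. For the contact between nitrogen and the carbon of partner A, the optimised structure has an N9-C3 distance of 2.03 Å at the transition state. The forecast of 1.95 Å for N9-C3 is 0.08 Å shorter than the calculated value and counts as a hit. The other contact comes out as a C2-O8 distance of 1.69 Å. On this oxygen-to-carbon separation, the forecast of 1.75 Å for C2-O8 is 0.06 Å longer than the calculated value and counts as a hit. Motion along the reaction coordinate is carried by a single imaginary frequency of 524i cm-1.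

Next we ask how much bonding stands behind these lengths, and for that we fix a convention: bond orders are Wiberg bond orders in the IAO basis and charges are IAO charges, at B3LYP-D3(BJ)/def2-SVP. Between the two contacts, the bond order of C2-O8 at the transition state, 0.49, is larger than that of N9-C3, 0.30. Measured against the product, N9-C3 has covered 33% of the way to its product bond order at the transition state, and C2-O8 has covered 52% of the way to its product bond order. Over both, the two forming bonds have made 42% of their change in bond order on average. That brings us to where the saddle point lies along the path: the blind forecast that the transition state would be late does not hold: this is a central transition state.

What remains is the energy. Before we write anything on the board, the convention: the level is ωB97M-V/def2-TZVP//B3LYP-D3(BJ)/def2-SVP in the gas phase and the energies are given in electronic energy, unless something else is named; a barrier is counted from the complex of the two partners. Across the whole step we find a reaction energy of 9.5 kcal/mol in electronic energy between the minima at the two ends of the path at ωB97M-V/def2-TZVP//B3LYP-D3(BJ)/def2-SVP in the gas phase. For the climb itself, the calculation gives a barrier in electronic energy above the complex of the two partners at ωB97M-V/def2-TZVP//B3LYP-D3(BJ)/def2-SVP in the gas phase that comes to 36.1 kcal/mol. As to that height, the blind forecast of 38.0 kcal/mol for the barrier in electronic energy above the complex of the two partners at ωB97M-V/def2-TZVP//B3LYP-D3(BJ)/def2-SVP in the gas phase lies 1.9 kcal/mol over the calculated value and counts as a hit.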